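In `CCOC(=O)[C:3]#[N+:8][S-:6].Fc1ccc([CH:9]=[O:5])cc1>>CCOC(=O)[C:3]1=[N:8][S:6][O:5][C@H:9]1c1ccc(F)cc1`, the bonds to be made are C3-C9 and S6-O5, while C3-N8 is cut from triple to double and C9-O5 from double to single. The step drawn here, read from left to right, is a 1,3-dipolar cycloaddition of a nitrile sulfide to a carbonyl group. This way round is one of two ways in which these two partners could add; calculation alone does not settle which way such partners take in an experiment.

The left-hand partner is the ethyl ester of a nitrile sulfide. C3 carries the ester group and is triple-bonded to N8, and N8 is bonded to S6, with a formal plus charge on N8 and a formal minus charge on S6. The other partner is para-fluorobenzaldehyde, whose C9 carries one hydrogen and the fluorophenyl ring and is double-bonded to O5. The carbon end of the three-atom chain, C3, is joined to the carbonyl carbon C9, and the sulfur end, S6, is joined to the carbonyl oxygen O5. N8 and S6 carry no formal charge in the product. The product ring has five atoms, running C3, N8, S6, O5, C9 and back to C3. S6 has two single bonds in that ring, one to N8 and one to O5. C9 has four different neighbours in the product, namely hydrogen, the fluorophenyl ring, O5 and C3, and the drawing gives this stereocentre one fixed hand.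

The zero of every barrier is the separated molecules; the geometries are those optimised in the gas phase, and a solvent model enters by single-point energies on them; the barriers told here are electronic energies, all at B3LYP-D3(BJ)/def2-SVP. This step's barrier is 11.6 kcal/mol in the gas phase and 12.7 kcal/mol in a conductor-like polarizable continuum model of toluene, and the shift is +1.1 kcal/mol. With 52 steps of this class counted, the shift of the barrier has +1.9 kcal/mol as its median and +1.2 kcal/mol to +2.7 kcal/mol as the span of eight in ten; this step does not belong to those counted and lies below that span. With a further step of the class in view, add 1.9 kcal/mol to the value in the gas phase, and the result estimates that step's barrier in the conductor-like model of toluene, plus or minus 0.8 kcal/mol (so far does the span reach from its median); such a margin leaves the continuum model's own error aside. On the present step 11.6 kcal/mol plus 1.9 kcal/mol comes out at 13.5 kcal/mol, while the conductor-like model of toluene gives 12.7 kcal/mol, and that leaves 0.8 kcal/mol, inside the margin; with nothing added the gap would be 1.1 kcal/mol; a step past the span's end nearer the median may still be inside the margin, which goes by the longer side.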